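How high is the barrier for this step, and what does its transition state look like: `CC1(C)Oc2ccc([N+](=O)[O-])cc2[C@:5]([C@@H]2CCC[S@@+]2[O-])([O:9][C:3](C)=[O:6])[CH2:8]1>>C[C:3]([OH:6])=[O:9].CC1(C)Oc2ccc([N+](=O)[O-])cc2[C:5]([C@@H]2CCC[S@@+]2[O-])=[CH:8]1`?

The forecaster pictured a concerted thermal step with no external base. It expected the carbon-oxygen bond to stretch first, with cationic character developing at C5. The forecaster argued that a tertiary benzylic C5 should lower the barrier. It thought the sulfoxide ring and the nitro group would withdraw electrons and oppose this. It reasoned that charge separation would receive no help in the gas phase. It concluded that benzylic stabilization would slightly outweigh the withdrawing groups. For the hydrogen, the forecaster reasoned that H8 would be roughly shared between C8 and O6. It argued that a polar transition state with carbocation character should stretch C8-H8 to a moderate degree. It expected the transfer of H8 to stand close to the centre but not quite past it.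

Now let us read the drawing ourselves, one question at a time. This is a loss of acetic acid from an acetate. In the reactant, O9 links C5 to C3, and O6 is the carbonyl oxygen on C3. H8 sits on the ring carbon C8, next to C5. Across the drawing, O6-H8 forms, while O9-C5 and C8-H8 break. C3-O9 rises to a double bond, C3-O6 turns into a single bond, and C5-C8 becomes a double bond. In the products, the former H8 stands on O6 in acetic acid, and C5 and C8 share a double bond in the ring.

Before any energy, we need one convention: energies are gas-phase electronic energy, measured from the starting minimum. A neural network potential named OrbMol v2 produced both energies and geometries. The potential imitates ωB97M-V in def2-TZVPD. A small network taught on like steps at the potential's target DFT level adjusted the electronic energies and left the geometries unchanged.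

So how high is the climb? The step costs a 37.5 kcal/mol barrier. The blind forecast of 39.0 kcal/mol for the barrier turned out 1.5 kcal/mol too high. The balance of the step comes to a 3.8 kcal/mol reaction energy between the path's two minima, the products staying together as one complex. One starting conformer lies behind the barrier.

Let us turn to the structures. What of the bond to the leaving oxygen? Here the calculation places O9-C5 measuring 1.47 Å at the path's start beside an O9-C5 distance of 2.19 Å at the saddle. For the next numbers you need one definition: Wiberg bond orders are those of GFN2-xTB. On that scale, the leaving oxygen and the ring double bond appear as a bond order of 0.19 for O9-C5 at the saddle and a bond order of 1.28 for C5-C8. Around the acetate carbon, the figures are a bond order of 1.51 for C3-O9 and a bond order of 1.40 for C3-O6.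

The hydrogen comes next. Its bond to carbon shows as C8-H8 measuring 1.09 Å at the reactant end and C8-H8 measuring 1.26 Å in the transition state. The guess of 1.30 Å for C8-H8 turned out 0.04 Å too long. The same bond carries a bond order of 0.54 for C8-H8.

On the oxygen side, the calculation reports a bond order of 0.29 for O6-H8. For the length of this bond, the computed structures pair O6-H8 measuring 0.98 Å in the path's last minimum with O6-H8 measuring 1.39 Å at the transition state. The forecast of 1.33 Å for O6-H8 ended up 0.06 Å too short. Electronic energies contain no zero-point energy, while a hydrogen moves in this step.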